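`C/[N:3]=[N+:5](\C)[N-:6]c1c(F)c(F)c(F)c(F)c1F.Br[C:4]#[CH:1]`

The chain of three nitrogens carries a methyl group on N3, a second methyl group on N5 and a pentafluorophenyl ring on N6. N5, in the middle, bears the formal positive charge, and N6 bears the formal negative charge. The other partner has a bromine atom on C4 and a hydrogen atom on C1. The step is drawn as `C/[N:3]=[N+:5](\C)[N-:6]c1c(F)c(F)c(F)c(F)c1F.Br[C:4]#[CH:1]>>C[N:3]1[N:5](C)[N:6](c2c(F)c(F)c(F)c(F)c2F)[CH:1]=[C:4]1Br`.

The step drawn here, read from left to right, is a 1,3-dipolar cycloaddition of an azimine to an alkyne.

What has to change? Two bonds form, N3-C4 and N6-C1. N3-N5 drops to a single bond. C4-C1 is drawn triple on the left and double on the right. The product holds a ring of five atoms. In that ring, C4 keeps its bromine atom and is joined to N3, while C1 keeps its hydrogen atom and is joined to N6.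

How high is the saddle point between these two ends? Unless something else is named, an energy here is an electronic energy at ωB97M-V/def2-TZVP on geometries from B3LYP-D3(BJ)/def2-SVP in the gas phase, and a barrier is counted from the separated molecules. The calculation arrives at a barrier in electronic energy above the separated molecules at ωB97M-V/def2-TZVP//B3LYP-D3(BJ)/def2-SVP in the gas phase that comes to 15.5 kcal/mol.

Is that the one number for this saddle point? With the saddle point and the minima on both sides kept as optimised at B3LYP-D3(BJ)/def2-SVP, the barrier in electronic energy above the separated molecules in the gas phase comes to 9.0 kcal/mol at B3LYP-D3(BJ)/def2-SVP, 8.1 kcal/mol at B3LYP-D3(BJ)/6-31G(d), 8.5 kcal/mol at PBE0-D3(BJ)/def2-SVP, 13.5 kcal/mol at ωB97X-D/def2-SVP and 15.5 kcal/mol at ωB97M-V/def2-TZVP.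

How far does each of these stand from the level that gave the geometries? To begin with, going from B3LYP-D3(BJ)/def2-SVP to B3LYP-D3(BJ)/6-31G(d)//B3LYP-D3(BJ)/def2-SVP, in electronic energy in the gas phase, moves the barrier, counted from the separated molecules, by 0.9 kcal/mol, which counts as about the same. Next, going from B3LYP-D3(BJ)/def2-SVP to PBE0-D3(BJ)/def2-SVP//B3LYP-D3(BJ)/def2-SVP, in electronic energy in the gas phase, moves the barrier, counted from the separated molecules, by 0.5 kcal/mol, which counts as about the same. Last, going from B3LYP-D3(BJ)/def2-SVP to ωB97X-D/def2-SVP//B3LYP-D3(BJ)/def2-SVP, in electronic energy in the gas phase, raises the barrier, counted from the separated molecules, by 4.5 kcal/mol.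

What does a continuum around the molecules do to the barrier? The calculation covers two solvents, each with two models. For one solvent, going from the gas phase to a conductor-like polarizable continuum model of acetonitrile at B3LYP-D3(BJ)/def2-SVP, in electronic energy, raises the barrier, counted from the separated molecules, by 3.7 kcal/mol. With the second model of that solvent, going from the gas phase to the SMD (solvation model based on density) continuum model of acetonitrile at B3LYP-D3(BJ)/def2-SVP, in electronic energy, raises the barrier, counted from the separated molecules, by 2.4 kcal/mol. For the other solvent, going from the gas phase to a conductor-like polarizable continuum model of toluene at B3LYP-D3(BJ)/def2-SVP, in electronic energy, raises the barrier, counted from the separated molecules, by 2.1 kcal/mol. With its second model, going from the gas phase to the SMD (solvation model based on density) continuum model of toluene at B3LYP-D3(BJ)/def2-SVP, in electronic energy, moves the barrier, counted from the separated molecules, by 0.7 kcal/mol, which counts as about the same.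

Where does the step lead once the ring has closed?

The path has a reaction energy in electronic energy between the minima at the two ends of the path at B3LYP-D3(BJ)/def2-SVP in the gas phase that comes to -49.8 kcal/mol. The step has a reaction energy in electronic energy between the minima at the two ends of the path at ωB97M-V/def2-TZVP//B3LYP-D3(BJ)/def2-SVP in the gas phase that comes to -50.7 kcal/mol.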